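Look at this drawing with me: `C[C@H](C1CC1)[c:1]1[n:8][s:2][c:5](=O)[o:6]1>>C[C@H](C1CC1)[C:1]#[N+:8][S-:2].O=[C:5]=[O:6]`. What sits on the reacting atoms? Start at C1, the ring carbon that carries the one carbon substituent of the ring. Its neighbour outside the ring is a stereocentre, a carbon bearing a methyl group, a cyclopropyl group and one hydrogen. And C5? It bears a carbonyl oxygen outside the ring, and that oxygen stays on C5 from left to right. N8 and S2 carry no substituent at all: each has just its two ring neighbours. O6 is the same, a ring oxygen between C1 and C5. Walk round the ring and you meet C1, N8, S2, C5, O6, then C1 again. That walk counts a five-membered ring with three heteroatoms in it.

As drawn, from left to right, this step is a loss of carbon dioxide from a 1,3,4-oxathiazol-2-one to a nitrile sulfide.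

Which bonds have to go? Read the two sides against each other. On the left, C1 is bound to O6 and S2 is bound to C5; on the right, neither of these connections exists. So C1-O6 breaks and S2-C5 breaks, and the ring opens at two places. Two bonds break, and no bond forms between atoms that were apart. One molecule goes in and two come out.

What becomes of the two fragments? The one that holds C1, N8 and S2 keeps that chain of three atoms, and you can read it here: `C[C@@H]([C:1]#[N+:8][S-:2])C1CC1`. In this product, C1 and N8 are drawn with a triple bond between them. N8 carries a formal positive charge, and S2, now at the end of the chain, carries a formal negative charge. The side chain on C1 comes along as it stands: the stereocentre, its methyl group and its cyclopropyl group are all drawn as they were on the left, and none of their bonds changes.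

The other fragment holds C5, O6 and the carbonyl oxygen: `O=[C:5]=[O:6]`. Here C5-O6 rises to a double bond. C5 ends with two double bonds to oxygen, and it has no other neighbour.

How far a bond has come means the share that it has made of its change in Wiberg bond order between the path's two ends; energies are electronic, at B3LYP-D3(BJ)/def2-SVP, in the gas phase, counted from the minimum at the reactant end of the path. 32.5 kcal/mol is the barrier, +9.9 kcal/mol the reaction energy. The saddle point in numbers: C1-O6 2.06 Å (bond order 0.26) and S2-C5 2.18 Å (bond order 0.54). 62%: so far, on the mean, the two breaking bonds have come at the saddle point; over 44 steps of the class, computed alike, the median is 62%, and the middle eight tenths run from 61% to 63%: this step lies at that median. Of these steps the half with a reaction energy of +8.6 kcal/mol or under has its saddle points at a median of 62%, the other half at 62%: within a point of each other: in this class the two halves do not part; this step is of the more uphill half. Its class beside two others computed alike, in the order of their median reaction energies; each gives that median and the median of how far the bonds have come at the saddle points: a 1,3-dipolar cycloaddition of a nitrone to an alkyne, 223 steps: -43.3 kcal/mol, 31%; a 1,3-dipolar cycloaddition of a diazo compound to an alkene, 657 steps: -23.3 kcal/mol, 34%; this step's class, 44 steps: +8.6 kcal/mol, 62%. In 100 of every 100 steps of this step's class the bond that stands in C1-O6's place is further along at the saddle point than the one in S2-C5's, in 0 the other way round; in 0 the two are level or no call can be made; in this step C1-O6 is the further along. Within one point of the median of this step's class: there lie eight of ten or more of its steps, and so much a next step of the class has to allow for. At the more reliable ωB97M-V/def2-TZVP the median reaction energy for this step's class would be about +18 kcal/mol in place of +8.6 kcal/mol. At ωB97M-V/def2-TZVP the median reaction energy for the 1,3-dipolar cycloaddition of a diazo compound to an alkene would be about -31 kcal/mol in place of -23.3 kcal/mol.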